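`C[N-:2][N+:9]#[C:1]c1cccc(C#N)c1.CN(C)[C:5]#[N:7]`

Two bonds have to be made, C1-N7 and N2-C5, and none has to be broken outright, in this reaction: `C[N-:2][N+:9]#[C:1]c1cccc(C#N)c1.CN(C)[C:5]#[N:7]>>CN(C)[c:5]1[n:2](C)[n:9][c:1](-c2cccc(C#N)c2)[n:7]1`. As drawn, from left to right, this step is a 1,3-dipolar cycloaddition of a nitrile imine to a cyano group. On the left, N2 carries the methyl group and the negative charge and is bonded to N9, which carries the positive charge. C1 carries the aryl ring, and the cyano group on that ring stands untouched on both sides of the drawing. In the other partner, C5 carries the dimethylamino group and is triply bonded to N7. C1-N9 and N7-C5 are drawn as triple bonds on the left and as ring bonds on the right. The product is a five-membered ring of three nitrogens and two carbons, with the methyl group on N2, the dimethylamino group on C5 and the aryl ring on C1.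

Anyone weighing up this step has three things to ask. How high is the barrier on the way to the ring? How much energy separates the two ends of the path? And how far do those numbers differ from one level to the next on the same structures?

The saddle point and the minima on both sides were optimised at B3LYP-D3(BJ)/def2-SVP, and each other level below is a single point on those geometries. The level is B3LYP-D3(BJ)/def2-SVP in the gas phase, the energies are given in electronic energy and a barrier is counted from the complex of the two partners, unless something else is named. The calculation finds a barrier that comes to 10.5 kcal/mol in electronic energy above the complex of the two partners at B3LYP-D3(BJ)/def2-SVP in the gas phase for the climb to the saddle point. The step as a whole shows a reaction energy of -79.9 kcal/mol in electronic energy between the minima at the two ends of the path at B3LYP-D3(BJ)/def2-SVP in the gas phase.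

Now the same structures go through the other levels, one at a time, beginning with the one that keeps the basis set. The first single point returns a barrier that comes to 12.6 kcal/mol in electronic energy above the complex of the two partners at B3LYP/def2-SVP//B3LYP-D3(BJ)/def2-SVP in the gas phase. That single point also carries a reaction energy of -76.5 kcal/mol in electronic energy between the minima at the two ends of the path at B3LYP/def2-SVP//B3LYP-D3(BJ)/def2-SVP in the gas phase. With B3LYP-D3(BJ)/def2-SVP as the reference, B3LYP/def2-SVP//B3LYP-D3(BJ)/def2-SVP gives a barrier, counted from the complex of the two partners, that is 2.1 kcal/mol higher, in electronic energy in the gas phase.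

Two levels remain, and they share a second basis set. The first of them yields a barrier that comes to 13.5 kcal/mol in electronic energy above the complex of the two partners at M06-2X/def2-TZVP//B3LYP-D3(BJ)/def2-SVP in the gas phase. Its figure for the whole step is a reaction energy of -83.7 kcal/mol in electronic energy between the minima at the two ends of the path at M06-2X/def2-TZVP//B3LYP-D3(BJ)/def2-SVP in the gas phase. With B3LYP-D3(BJ)/def2-SVP as the reference, M06-2X/def2-TZVP//B3LYP-D3(BJ)/def2-SVP gives a barrier, counted from the complex of the two partners, that is 3.0 kcal/mol higher, in electronic energy in the gas phase.

The last single point yields a barrier that comes to 10.8 kcal/mol in electronic energy above the complex of the two partners at PBE0-D3(BJ)/def2-TZVP//B3LYP-D3(BJ)/def2-SVP in the gas phase. For the whole step it carries a reaction energy of -86.6 kcal/mol in electronic energy between the minima at the two ends of the path at PBE0-D3(BJ)/def2-TZVP//B3LYP-D3(BJ)/def2-SVP in the gas phase. With B3LYP-D3(BJ)/def2-SVP as the reference, PBE0-D3(BJ)/def2-TZVP//B3LYP-D3(BJ)/def2-SVP moves the barrier, counted from the complex of the two partners, by no more than 0.3 kcal/mol, in electronic energy in the gas phase: the two values count as about the same.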